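Consider the groups on and next to the reacting atoms in `COC(=O)[CH:1]=[N+:4]=[N-:3].COC(=O)C[C:2](C)=[CH2:5]>>COC(=O)C[C@@:2]1(C)[C@H:1](C(=O)OC)[N:4]=[N:3][CH2:5]1`. C1 is the diazo carbon: it carries one hydrogen and an ester group and is bonded to N4, which bears the formal positive charge, while N3 ends the chain and bears the formal negative charge. C2 of the alkene carries a methyl group and a methylene that leads on to a second ester group, whereas C5 is a methylene end with two hydrogens.

The step drawn here, read from left to right, is a 1,3-dipolar cycloaddition of a diazo compound to an alkene.

As drawn, two bonds form, C1-C2 and N3-C5. C1-N4 drops to a single bond, and C2-C5 drops to a single bond. The product `COC(=O)C[C@:2]1(C)[CH2:5][N:3]=[N:4][C@H:1]1C(=O)OC` therefore has a five-membered ring of C1, C2, C5, N3 and N4, in which C2 bears the methyl group and the methylene of the side chain, and C1 keeps its hydrogen and its ester group.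

The saddle point, where the reacting atoms form a ring of five atoms, and the minima on both sides were optimised at B3LYP-D3(BJ)/def2-SVP; the other levels here are single points on those geometries. How high is the barrier at that level, and how far does the number differ at the others? Energies are given in electronic energy at B3LYP-D3(BJ)/def2-SVP in the gas phase and a barrier is counted from the separated molecules, unless something else is named.

The first single point differs from the geometry's level in the basis set alone: in electronic energy in the gas phase, the change from B3LYP-D3(BJ)/def2-SVP to B3LYP-D3(BJ)/def2-TZVP//B3LYP-D3(BJ)/def2-SVP raises the barrier, counted from the separated molecules, by 4.9 kcal/mol. The second brings in another functional and another basis set: in electronic energy in the gas phase, the change from B3LYP-D3(BJ)/def2-SVP to M06-2X/6-31G(d)//B3LYP-D3(BJ)/def2-SVP raises the barrier, counted from the separated molecules, by 2.4 kcal/mol. The third also differs in both respects: in electronic energy in the gas phase, the change from B3LYP-D3(BJ)/def2-SVP to ωB97X-D/def2-TZVP//B3LYP-D3(BJ)/def2-SVP raises the barrier, counted from the separated molecules, by 8.5 kcal/mol.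

Now the barriers themselves, with the geometry's own level at the head of the same sequence. With the saddle point and the minima on both sides kept as optimised at B3LYP-D3(BJ)/def2-SVP, the barrier in electronic energy above the separated molecules in the gas phase comes to 13.8 kcal/mol at B3LYP-D3(BJ)/def2-SVP, 18.7 kcal/mol at B3LYP-D3(BJ)/def2-TZVP, 16.2 kcal/mol at M06-2X/6-31G(d) and 22.3 kcal/mol at ωB97X-D/def2-TZVP.

What energy separates the two sides of the step? The geometry's own level has a reaction energy of -26.6 kcal/mol between the separate, relaxed molecules of the two sides, in electronic energy at B3LYP-D3(BJ)/def2-SVP in the gas phase. The first single point gives a reaction energy of -19.4 kcal/mol between the separate, relaxed molecules of the two sides, in electronic energy at B3LYP-D3(BJ)/def2-TZVP//B3LYP-D3(BJ)/def2-SVP in the gas phase. Next comes a reaction energy of -35.2 kcal/mol between the separate, relaxed molecules of the two sides, in electronic energy at M06-2X/6-31G(d)//B3LYP-D3(BJ)/def2-SVP in the gas phase. The third single point gives a reaction energy of -27.4 kcal/mol between the separate, relaxed molecules of the two sides, in electronic energy at ωB97X-D/def2-TZVP//B3LYP-D3(BJ)/def2-SVP in the gas phase.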